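`N1S(c2cc(c[c:2]([O-:9])c2NC=1NCc1ccccc1)Cl)(=O)=O.[CH3:5][Br:6]`

The bonds in question are O9-C5 and C5-Br6, labelled in the reaction `N1S(c2cc(c[c:2]([O-:9])c2NC=1NCc1ccccc1)Cl)(=O)=O.[CH3:5][Br:6]>>c1(c[c:2](c2c(S(N=C(NCc3ccccc3)N2)(=O)=O)c1)[O:9][CH3:5])Cl.[Br-:6]`. In the reactant O9 carries the negative charge and is bonded to C2 of a benzene ring, which also bears a chlorine atom and is fused to a six-membered ring containing the sulfonyl group. C5 is the methyl carbon of the bromomethane, bonded to Br6. In the products O9-C5 is a new bond, C5-Br6 is lost, and Br6 stands alone as bromide. As drawn, the step is an SN2 attack on an alkyl halide by an aryloxide.

How high is the saddle point between these two sides? Does that height come as one number, and what does it become when the kind of energy or the zero of the count changes?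

In what follows, the scale is gas-phase electronic energy, from the separated molecules, unless said otherwise. The neural network potential OrbMol v2 produced both energies and geometries. The step faces a barrier that comes to 8.3 kcal/mol in electronic energy above the isolated molecules. The barrier comes from a single starting conformer.

Next comes the kind of energy. The treatment of low modes after Grimme gives each vibration an entropy between that of a harmonic oscillator and that of a free rotor, the closer to the rotor the softer the vibration, and keeps zero-point energy and enthalpy harmonic. Free energy (298 K and 1 atm, Grimme's treatment of low modes) in place of electronic energy lifts the barrier counted from the isolated molecules by 11.8 kcal/mol. In free energy the step shows a barrier that comes to 20.1 kcal/mol in free energy above the separated molecules.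

With two partners, where does the count begin? From the partners' complex the electronic barrier is 7.4 kcal/mol higher than from the separated molecules. In that second count the saddle point shows a barrier that comes to 15.7 kcal/mol in electronic energy above the two partners' complex. The free-energy counterpart is a barrier that comes to 17.5 kcal/mol in free energy above the complex of the two partners. The potential was trained to match ωB97M-V in def2-TZVPD.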